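`CCC[C:1](=[CH2:7])[CH2:8][O:2][C:3]#[N:9]`

Note to self, so I can redo this from the drawing. Bonds to make and break: N9-C7 forms and O2-C8 breaks, in `CCC[C:1](=[CH2:7])[CH2:8][O:2][C:3]#[N:9]>>CCC[C:1]([CH2:7][N:9]=[C:3]=[O:2])=[CH2:8]`. On the left, in `[CH2:7]=[C:1](CCC)[CH2:8][O:2][C:3]#[N:9]`, C1 carries the propyl chain, a double bond to the methylene carbon C7 and a single bond to the methylene carbon C8. C8 holds O2, O2 holds C3, and C3 is the cyano carbon, triple-bonded to N9. Read as a chain, that gives C7, C1, C8, O2, C3, N9 in a row. The new bond joins the two ends of that row, and the bond that breaks sits in its middle. On the right, in `[CH2:8]=[C:1](CCC)[CH2:7][N:9]=[C:3]=[O:2]`, N9 hangs on C7, and C8 is a methylene end. Other bonds shift as well. C1-C7 drops to a single bond and C8-C1 rises to a double bond. C3-O2 rises to a double bond, and N9-C3, drawn triple on the left, is drawn double on the right. The propyl chain is drawn alike on both sides. At the transition state the reacting atoms form a ring of six atoms, the same six as in that row. As drawn, from left to right, this step is a [3,3]-sigmatropic rearrangement of an allylic cyanate or thiocyanate to an isocyanate or isothiocyanate.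

The drawing leaves open where the saddle point lies on the path and how the two bonds share out their change in time. Those are the things to chase. For the energies, what follows is electronic energy at B3LYP-D3(BJ)/def2-SVP in the gas phase, with each barrier counted from the minimum at the reactant end of the path, wherever nothing else is named. And for the bonds, the charges are IAO charges and the bond orders are of Wiberg's kind, in the IAO basis. The atoms to watch are N9 and C7 on one side, O2 and C8 on the other. 2% of the way along the stretch of the path in which the bonds change, the electronic energy at B3LYP-D3(BJ)/def2-SVP in the gas phase lies 6.7 kcal/mol above the minimum at the reactant end of the path; N9-C7 measures 2.77 Å (bond order 0.03), O2-C8 measures 1.56 Å (0.77).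

How high is the transition state that holds these atoms in the ring? The calculation arrives at a barrier that comes to 15.2 kcal/mol above the minimum at the reactant end of the path, in electronic energy at B3LYP-D3(BJ)/def2-SVP in the gas phase. Right beside it stands a barrier that comes to 19.4 kcal/mol above the minimum at the reactant end of the path, in electronic energy at ωB97M-V/def2-TZVP//B3LYP-D3(BJ)/def2-SVP in the gas phase. Where on the path does that transition state lie? 33% of the stretch of the path in which the bonds change lies before the transition state. A second angle on the same place: the two forming and breaking bonds have made 39% of their change in bond order at the transition state, on average: by that measure (under 40% early, over 60% late) it is early; where it lies on the way, in per cent of the stretch, is another measure.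

Do O2-C8 and N9-C7 change together or one after the other? Along the path O2-C8 changes before N9-C7. In figures for each bond, O2-C8 has made half of its change by 28% of the stretch of the path in which the bonds change, and N9-C7 has made half of its change by 62% of that stretch. The path runs in one stage.

C7 and N9 are the pair to check once more, then C8 and O2. 99% of the way along the stretch of the path in which the bonds change, the electronic energy at B3LYP-D3(BJ)/def2-SVP in the gas phase lies 16.4 kcal/mol below the minimum at the reactant end of the path; N9-C7 measures 1.52 Å (bond order 0.89), O2-C8 measures 2.74 Å (0.01). The path goes on beyond the point at 99% of that stretch: the energy there is still 13.4 kcal/mol above the minimum at the product end of the path. The step has a reaction energy that comes to -29.8 kcal/mol between the minima at the two ends of the path, in electronic energy at B3LYP-D3(BJ)/def2-SVP in the gas phase.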